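The bonds at stake in `C[n:6]1[n:8][c:5](-c2cccc(F)c2)[o:1][c:7]1=O>>C[N-:6][N+:8]#[C:5]c1cccc(F)c1.O=[C:7]=[O:1]`, C5-O1 and N6-C7, both break, and no new bond forms between atoms that were apart. Both lie in the five-membered ring of the reactant, a neutral molecule whose ring runs N6, N8, C5, O1, C7 and back to N6. N6 carries a methyl group and is joined to the carbonyl carbon C7. C5 carries a meta-fluorophenyl group and stands between the ring oxygen O1 and N8, which has no substituent. C7 stands between N6 and O1, and its carbonyl oxygen lies outside the ring. The two cuts open the ring at two places and divide it into two molecules. One is carbon dioxide, made up of C7, O1 and the former carbonyl oxygen, with C7-O1 now drawn as a double bond. The other is an open chain, neutral overall, in which C5 is drawn with a triple bond to N8, N8 bears a formal positive charge and N6 bears a formal negative charge.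

The numbers of 47 reactions of our own computing, each, as drawn, a loss of carbon dioxide from a 1,3,4-oxadiazol-2(3H)-one to a nitrile imine, stand together on a card (a summary in numbers, counted over reactions of one class) of this reaction's class; all of them start from a 3-methyl-1,3,4-oxadiazol-2-one with an aryl or hetaryl group at position 5, a 3-ethyl-1,3,4-oxadiazol-2-one with an aryl or hetaryl group at position 5, or a 5-methyl-1,3,4-oxadiazol-2-one with an aryl or hetaryl group on nitrogen 3. At ωB97M-V/def2-TZVP//B3LYP-D3(BJ)/def2-SVP in the gas phase, all energies are electronic; a barrier counts from the minimum at the reactant end of the path. The card's median barrier is 60.2 kcal/mol, and eight of ten of its barriers lie between 58.5 kcal/mol and 62.3 kcal/mol. For a member left out, the estimate by the others' median lies 1.3 kcal/mol from its calculated barrier on the mean; it comes within two kcal/mol for 79% of the members. Estimated from the other members alone, this reaction's barrier is 60.1 kcal/mol. Computed, this reaction's barrier comes to 61.8 kcal/mol. Among the card's barriers this one lies inside the span that holds eight of ten. Estimate and calculation lie 1.7 kcal/mol apart, the estimate too low; on the mean the card errs by 1.3 kcal/mol, so this miss is the larger. At the saddle point, the card has C5-O1 between 2.28 Å and 2.48 Å in eight of ten reactions and estimates 2.46 Å; calculated: 2.47 Å; the card has N6-C7 between 1.66 Å and 1.77 Å in eight of ten reactions and estimates 1.68 Å; calculated: 1.66 Å.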